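What sits on the reacting atoms? The ring of `CC(=O)OC[C:9]1=[C:6](C)[CH2:3][S:2](=O)(=O)[CH2:5]1` has five members: S2, C3, C6, C9 and C5. S2 carries two oxygens and is bonded to the methylene carbons C3 and C5. C6 bears a methyl group and C9 bears an acetoxymethyl group, and the ring double bond joins C6 to C9. The products as drawn are sulfur dioxide and an open-chain diene, so two bonds break: C3-S2 and C5-S2. C3-C6 rises to a double bond, C9-C5 rises to a double bond, and C6-C9 drops to a single bond.

Five bonds change, so how many stages does that take? The forecaster expected one concerted stage with no intermediate. Do the two bonds to sulfur differ? The forecaster reasoned that they would be close to equivalent and that the substituents should tell them apart slightly. The methyl group on C6 was thought to donate electrons. The acetoxymethyl group on C9 should withdraw them somewhat. The forecaster pictured departing sulfur dioxide leaving an allyl-like deficit on the carbons once bonded to it. The methyl group was taken to support that deficit better on the C3-C6 side, probably mistakenly, since C6 is the middle of the allyl unit when C3-S2 breaks and an electron-poor end when C5-S2 breaks; on that premise, C3-S2 was expected to lengthen ahead of C5-S2. Where should the transition state lie? The forecaster judged that it would sit roughly midway. How high should it be? The forecaster argued that fairly strong carbon-sulfur bonds would push the barrier up and that stable products would hold it down.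

Each of these claims needs a number, and a number needs a convention. What follows is electronic energy at B3LYP-D3(BJ)/def2-SVP in the gas phase wherever nothing else is named, with each barrier counted from the minimum at the reactant end of the path. By bond order is meant the Wiberg bond order in the IAO basis.

What do the two bonds to sulfur look like on the way up? At 25% of the stretch of the path in which the bonds change the electronic energy at B3LYP-D3(BJ)/def2-SVP in the gas phase is 10.8 kcal/mol above the minimum at the reactant end of the path, with C3-S2 at 1.97 Å (bond order 0.64), C5-S2 at 2.10 Å (0.57).

How high is the top of this climb? The calculation places at the saddle point a barrier in electronic energy above the minimum at the reactant end of the path at B3LYP-D3(BJ)/def2-SVP in the gas phase that comes to 17.0 kcal/mol. A careful reader will ask for a second estimate of that height, and the same geometry carries a barrier in electronic energy above the minimum at the reactant end of the path at ωB97M-V/def2-TZVP//B3LYP-D3(BJ)/def2-SVP in the gas phase that comes to 32.1 kcal/mol. The blind forecast of 34.0 kcal/mol for the barrier in electronic energy above the minimum at the reactant end of the path at B3LYP-D3(BJ)/def2-SVP in the gas phase lies 17.0 kcal/mol over the calculated value.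

Where on the path does that top stand? The transition state comes at 51% of the stretch of the path in which the bonds change. The blind forecast that the transition state would be central holds: judged by how far the bond changes have come, the transition state is central.

What remains of the two bonds to sulfur beyond the top? Here the thing to inspect is the same pair of distances and bond orders. At 74% of the stretch of the path in which the bonds change the electronic energy at B3LYP-D3(BJ)/def2-SVP in the gas phase is 13.0 kcal/mol above the minimum at the reactant end of the path, with C3-S2 at 2.44 Å (bond order 0.21), C5-S2 at 2.61 Å (0.14).

Can the two breaking bonds be placed along the stretch? C3-S2 is half changed at 52% of the stretch of the path in which the bonds change, and C5-S2 is half changed at 45% of that stretch. On their sequence, the blind forecast that C3-S2 would change before C5-S2 along the path is one that the numbers lean against: they put C5-S2 ahead, though not by enough on every measure for a firm call.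

One question remains: how many stages does the path have? The forecast that the path would run in one stage holds: along the path the bonds change in one stage.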